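`[N-:2]=[N+:6]=[O:5].C[Si](C)(C)CC[C:9]#[CH:8]`

The ring in which the bonds change has five atoms, N2, N6, O5, C8 and C9, and it is assembled in this reaction: `[N-:2]=[N+:6]=[O:5].C[Si](C)(C)CC[C:9]#[CH:8]>>C[Si](C)(C)CC[c:9]1[n:2][n:6][o:5][cH:8]1`. As drawn, from left to right, this step is a 1,3-dipolar cycloaddition of nitrous oxide to an alkyne. One partner is nitrous oxide, `[N-:2]=[N+:6]=[O:5]`, a chain of three atoms drawn with double bonds from the central N6 to N2 and to O5; N6 carries the formal positive charge and N2 the formal negative one. The other partner, `[CH:8]#[C:9]CC[Si](C)(C)C`, is a terminal alkyne: C8 bears a hydrogen, and C9 bears a two-carbon chain that ends in a trimethylsilyl group. The product side holds one molecule, `C[Si](C)(C)CC[c:9]1[cH:8][o:5][n:6][n:2]1`, with a neutral ring of one oxygen, two nitrogen and two carbon atoms. Two bonds form. The new bond O5-C8 joins the oxygen end of nitrous oxide to the alkyne carbon that bears the hydrogen, and the new bond N2-C9 joins the nitrogen end to the alkyne carbon that bears the chain. O5-N6 drops to a single bond. C8-C9, drawn as a triple bond in the alkyne, is a bond of the ring in the product. The formal charges on N2 and N6 are absent from the product. The class is one in which two molecules become one; geometries, harmonic frequencies and energies are all computed at B3LYP-D3(BJ)/def2-SVP in the gas phase; for both reaction energies the reactant side's energy is taken off the product side's: a difference between the separate, relaxed molecules of the two sides; 298.15 K, every species an ideal gas at 1 atm. A correction of +15.9 kcal/mol leads from this step's reaction energy of -46.0 kcal/mol in electronic energy to -30.1 kcal/mol in free energy. The entropy term alone comes to +13.4 kcal/mol: the product is one molecule where two moved and turned freely, and that motion is now vibration; beside the entropy term stands +2.5 kcal/mol of zero-point energy and thermal enthalpy. Taking every class together, over 22,021 computed steps in which two molecules become one, none larger than 28 non-hydrogen atoms, the correction has a median of +18.1 kcal/mol, and four in five lie between +16.1 kcal/mol and +19.7 kcal/mol; where no class is known, add 18.1 kcal/mol to the electronic reaction energy and keep a margin of 2.0 kcal/mol. That margin comes from the classes counted, most of them cycloadditions, and does not hold for every class: many steps that join two molecules add only about 15 kcal/mol. In this class by itself 56 steps are counted: a median correction of +15.6 kcal/mol, with four in five from +14.5 kcal/mol to +16.6 kcal/mol; the step told here stands inside that range. Knowing the class sharpens the estimate: add 15.6 kcal/mol to the electronic reaction energy of a further step to reach the one in free energy, margin 1.1 kcal/mol, that range's farthest reach from its median; the two margins come from how far the corrections scatter; the error of the level itself is in neither. For this step the count of molecules alone leads to -27.9 kcal/mol, the calculation to -30.1 kcal/mol: a gap of 2.2 kcal/mol, outside the count's margin of 2.0 kcal/mol. The class's rule, worked likewise: -46.0 kcal/mol plus 15.6 kcal/mol gives -30.4 kcal/mol, 0.3 kcal/mol from the computed -30.1 kcal/mol, inside the class's margin of 1.1 kcal/mol; the nearer estimate is the class's.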